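The question: how high is the barrier of the step below, and which number counts as that barrier?

The structures as drawn are `CS(=O)(=O)[N:7]=[N+:5]=[N-:4].COC[C:3]#[C:2]C>>COC[c:3]1[n:4][n:5][n:7](S(C)(=O)=O)[c:2]1C`. N7, the azide end, carries a methylsulfonyl group. On the alkyne, C2 carries a methyl group and C3 a methoxymethyl group. Two new bonds form, N7-C2 and N4-C3. The product holds a five-membered ring of three nitrogens and two carbons. The step drawn here, read from left to right, is a 1,3-dipolar cycloaddition of an azide to an alkyne.

From the structures one would expect the sulfonyl group to pull electron density out of the azide and make it a better electron acceptor. The forecaster reasoned that the two alkyl substituents would leave the alkyne slightly rich in electrons. That pairing should put the barrier somewhat below that of an unactivated azide and alkyne. Substitution at both alkyne carbons should work against this, and the sulfonyl group should also lower the energy of the starting azide. For the reaction energy, the forecaster reasoned that two pi bonds would be traded for two new sigma bonds to carbon and that an aromatic ring would be gained.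

For the numbers, the level is ωB97M-V/def2-TZVP//B3LYP-D3(BJ)/def2-SVP in the gas phase, the energies are given in electronic energy and a barrier is counted from the separated molecules, unless something else is named. The calculation gives a barrier of 18.0 kcal/mol in electronic energy above the separated molecules at ωB97M-V/def2-TZVP//B3LYP-D3(BJ)/def2-SVP in the gas phase. The blind forecast of 21.0 kcal/mol for the barrier in electronic energy above the separated molecules at ωB97M-V/def2-TZVP//B3LYP-D3(BJ)/def2-SVP in the gas phase turned out 3.0 kcal/mol too high.

The kind of energy is the first choice behind that number. With the zero-point term the step shows a barrier of 18.8 kcal/mol in electronic energy with zero-point energy above the separated molecules at ωB97M-V/def2-TZVP//B3LYP-D3(BJ)/def2-SVP in the gas phase. Enthalpy brings a barrier of 18.4 kcal/mol in enthalpy above the separated molecules at ωB97M-V/def2-TZVP//B3LYP-D3(BJ)/def2-SVP in the gas phase. The free energy of activation is the free-energy difference between the saddle point and the separated reactants, the quantity that enters the rate constant of the step. Next in line is a barrier of 32.1 kcal/mol in free energy (harmonic, 1 atm) above the separated molecules at ωB97M-V/def2-TZVP//B3LYP-D3(BJ)/def2-SVP in the gas phase. The other standard state brings a barrier of 30.2 kcal/mol in free energy (harmonic, 1 M) above the separated molecules at ωB97M-V/def2-TZVP//B3LYP-D3(BJ)/def2-SVP in the gas phase. The treatment of the low modes is a further choice, and it yields a barrier of 32.6 kcal/mol in free energy (low modes after Grimme, 1 atm) above the separated molecules at ωB97M-V/def2-TZVP//B3LYP-D3(BJ)/def2-SVP in the gas phase. Both choices at once give a barrier of 30.7 kcal/mol in free energy (low modes after Grimme, 1 M) above the separated molecules at ωB97M-V/def2-TZVP//B3LYP-D3(BJ)/def2-SVP in the gas phase.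

The level of theory is the second choice. On the geometries optimised at B3LYP-D3(BJ)/def2-SVP, the saddle point's and those of the minima on both sides, the barrier in electronic energy above the separated molecules in the gas phase comes to 11.8 kcal/mol at B3LYP-D3(BJ)/def2-SVP, 15.4 kcal/mol at PBE0-D3(BJ)/def2-TZVP, 16.4 kcal/mol at ωB97X-D/def2-SVP and 18.0 kcal/mol at ωB97M-V/def2-TZVP. With B3LYP-D3(BJ)/def2-SVP as the reference, PBE0-D3(BJ)/def2-TZVP//B3LYP-D3(BJ)/def2-SVP gives a barrier, counted from the separated molecules, that is 3.6 kcal/mol higher, in electronic energy in the gas phase. Likewise, with B3LYP-D3(BJ)/def2-SVP as the reference, ωB97X-D/def2-SVP//B3LYP-D3(BJ)/def2-SVP gives a barrier, counted from the separated molecules, that is 4.6 kcal/mol higher, in electronic energy in the gas phase.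

The step leads to the product. The step has a -60.4 kcal/mol reaction energy in electronic energy between the minima at the two ends of the path at ωB97M-V/def2-TZVP//B3LYP-D3(BJ)/def2-SVP in the gas phase. The geometry level yields a -58.9 kcal/mol reaction energy in electronic energy between the minima at the two ends of the path at B3LYP-D3(BJ)/def2-SVP in the gas phase. The molecules, once separate, show a -66.8 kcal/mol reaction energy in electronic energy between the separate, relaxed molecules of the two sides at ωB97M-V/def2-TZVP//B3LYP-D3(BJ)/def2-SVP in the gas phase. The blind forecast of -60.0 kcal/mol for the reaction energy in electronic energy between the separate, relaxed molecules of the two sides at ωB97M-V/def2-TZVP//B3LYP-D3(BJ)/def2-SVP in the gas phase turned out 6.8 kcal/mol too high.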